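`C/[N+:2]([CH2-:4])=[CH:9]\C.C[C:7]#[C:1]CO>>C[N:2]1[CH2:4][C:1](CO)=[C:7](C)[C@H:9]1C`

`C=C/[CH:9]=[N+:2](\C)[CH2-:4].C[C:7]#[C:1]CO>>C=C[C@H:9]1[N:2](C)[CH2:4][C:1](CO)=[C:7]1C`

The pair shown is made of two reactions of a single class: each time, from left to right as drawn, a 1,3-dipolar cycloaddition of an azomethine ylide to an alkyne.

The methyl member and the vinyl member share their alkyne partner, with C7 and C1 joined by a triple bond, a methyl group on C7 and a hydroxymethyl group on C1. They also share the core of the azomethine ylide on the left-hand side: N2, which carries a methyl group and a formal positive charge, is bonded to C4, a methylene end with a formal negative charge, and double-bonded to C9. The right-hand side of each reaction is a single neutral molecule holding a ring of five atoms: N2, C4, C1, C7 and C9. Two bonds form, C9-C7 and C4-C1, and neither is present in the reactants. No bond breaks outright. C9-N2 drops to a single bond, and C7-C1, triple on the left-hand side, is the ring's double bond on the right-hand side. The formal charges on N2 and C4 are gone. The one group that is changed stands directly on C9, an atom whose bonds change: a methyl group in the methyl member, a vinyl group in the vinyl member. On the left-hand side C9 bears it at the double bond to N2; on the right-hand side C9 bears it as a ring carbon bonded to N2 and C7.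

Gas phase and electronic energy are common to the four reaction energies; at neither level is a structure relaxed again: reactants and products stand as optimised at B3LYP-D3(BJ)/def2-SVP; which member has the lower, that is the more negative, reaction energy is said only for differences above 1.0 kcal/mol; right-hand side less left-hand side, taken between the separate, relaxed molecules of the two sides: that is either member's reaction energy.

Taken at B3LYP-D3(BJ)/def2-SVP, the reaction energy is -88.6 kcal/mol in the methyl member's case and -77.5 kcal/mol in the vinyl member's: the methyl member is lower in reaction energy by 11.1 kcal/mol.

The methyl member's reaction energy at B3LYP-D3(BJ)/def2-TZVP amounts to -81.3 kcal/mol, the vinyl member's to -70.1 kcal/mol; the methyl member's reaction energy is the lower of the two, by 11.2 kcal/mol.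

On paper, the vinyl member's reaction forwards and the methyl member's backwards add up to an exchange, whose energy is the vinyl member's reaction energy less the methyl member's.

The step from B3LYP-D3(BJ)/def2-SVP to B3LYP-D3(BJ)/def2-TZVP changes the reaction energy of the methyl member by +7.3 kcal/mol and that of the vinyl member by +7.4 kcal/mol; the difference was +11.1 kcal/mol and becomes +11.2 kcal/mol: a change of 0.1 kcal/mol.

The count for this class covers 876 pairs built from 582 reactions: by size, reaction energies shift by 7.4 kcal/mol in the median and differences change by 0.4 kcal/mol; eight in ten differences change by no more than 0.9 kcal/mol; of 763 pairs with a lower member at B3LYP-D3(BJ)/def2-SVP, that member is still the lower at B3LYP-D3(BJ)/def2-TZVP in 738, the other one in none, and the call is too close in 25; this pair was itself counted for the class.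

Given a further pair from this class, no correction is applied: the difference at B3LYP-D3(BJ)/def2-SVP is taken over at B3LYP-D3(BJ)/def2-TZVP, and eight times out of ten that misses by 0.9 kcal/mol or less; of the 763 ranked pairs the ranking survives in 738; one reaction energy alone shifts by 7.4 kcal/mol in the median, at least double the 0.4 kcal/mol of a difference; the counts compare one setting with the other and give no verdict on either level.

Carried over unchanged, this pair's difference would be off by 0.1 kcal/mol, within the 0.9 kcal/mol allowed; and the methyl member keeps the lower reaction energy from B3LYP-D3(BJ)/def2-SVP to B3LYP-D3(BJ)/def2-TZVP.

How often such an estimate holds was counted on some computed cases of the class; for further cases it may hold less often.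

On the same geometries the more reliable ωB97M-V/def2-TZVP gives reaction energies of -91.6 kcal/mol for the methyl member and -83.4 kcal/mol for the vinyl member.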